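`C[CH:7]=O.O=[C:4](O)[NH2:2]`

The bonds to be made and broken run between the named atoms H7, C4, C7 and N2 of `C[CH:7]=O.O=[C:4](O)[NH2:2]>>C[C:7](=O)[NH2:2].O=[CH:4]O`. The steps classed with this one are steps that start from two molecules, taken from a public data set and computed anew; they share one pattern of bonds with it: a carbon-hydrogen bond forms, a carbon-nitrogen bond forms, a carbon-hydrogen bond breaks and a carbon-nitrogen bond breaks. Of a structure only the changing bonds, and which of them have an atom in common, decide on membership; 9 non-hydrogen atoms is the largest member's size.

What are the two molecules? One is acetaldehyde, `CC=O`, and the other is carbamic acid, `NC(=O)O`. Neither carries a formal charge as drawn.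

What sits at the reacting atoms? In acetaldehyde, C7 is the carbonyl carbon: it bears a methyl group, a doubly bonded oxygen and the hydrogen H7. In carbamic acid, C4 is the carbonyl carbon: it bears a doubly bonded oxygen, a hydroxyl group and the nitrogen N2, which carries two hydrogens of its own.

Which bonds change? C7-H7 breaks, C4-N2 breaks, H7-C4 forms and C7-N2 forms. The hydrogen H7 passes from C7 to C4, and the amino group passes from C4 to C7. At the saddle point the reacting atoms form a ring of four atoms: C7, H7, C4 and N2.

What comes out? The new bonds give acetamide, `C[C:7]([NH2:2])=O`, in which C7 bears N2 in place of H7, and formic acid, `O=[CH:4]O`, in which C4 bears the former H7 in place of N2.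

Geometries from B3LYP-D3(BJ)/def2-SVP; on them electronic energies in the gas phase, barriers from the separated molecules.

61.2 kcal/mol at B3LYP/def2-SVP, 56.4 kcal/mol at B3LYP-D3(BJ)/def2-SVP: this step's barrier moves by -4.8 kcal/mol between the two. Over 60 steps of the class, computed alike, that change has a median of -6.4 kcal/mol; its middle eight tenths run from -8.8 kcal/mol to -4.9 kcal/mol: this step lies over the upper end of that span. Take the barrier at B3LYP/def2-SVP of a next step computed alike and add the median of its class; the barrier at B3LYP-D3(BJ)/def2-SVP should lie within 2.4 kcal/mol of that: it held in eight of ten or more of these steps. Taken as it is, this step's barrier at B3LYP/def2-SVP misses the one at B3LYP-D3(BJ)/def2-SVP by 4.8 kcal/mol; once the median is added the distance is 1.6 kcal/mol (the sum: 54.8 kcal/mol): within the allowance; the allowance is the greater distance from the median to an end of the span, so a step past the end nearer the median may still lie within it. This step is one of the 60 steps counted.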